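`N#Cc1cccc([C:8]2=[CH:1][CH2:2][CH2:5]2)c1>>N#Cc1cccc([C:8]([CH:1]=[CH2:2])=[CH2:5])c1`

`N#CC[C:8]1=[CH:1][CH2:2][CH2:5]1>>N#CC[C:8]([CH:1]=[CH2:2])=[CH2:5]`

The two reactions drawn here belong to one class: read from left to right, each is an electrocyclic ring opening of a cyclobutene.

One thing differs between the two structures: the group on C8. In the 3-cyanophenyl member that group is a benzene ring joined to C8 through one ring carbon, with a cyano group meta to that junction. In the cyanomethyl member it is a methylene carbon joined to C8, and that methylene bears the cyano group. Each reactant is a cyclobutene: a four-membered carbon ring with one double bond and two methylene carbons. The labels run the same way in both: C8 and C1 are the alkene carbons, C1 carries one hydrogen, C2 and C5 are the methylene carbons, and C5 closes the ring at C8. In each reaction C2-C5 breaks, and no bond forms between atoms that were apart. C2-C1 rises to a double bond. C8-C5 rises to a double bond. C1-C8 drops to a single bond. The varied group sits directly on C8, a reacting atom next to C5, which is one end of the breaking bond. Each product is an open-chain diene, with the varied group on C8, an inner carbon of the diene.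

The geometries come from the gas phase for both media; which barrier is the lower is said only for gaps over 1.0 kcal/mol; the zero of both barriers is the reactant at its lowest located minimum; every barrier below is an electronic energy at B3LYP-D3(BJ)/def2-SVP.

The 3-cyanophenyl member's barrier stands at 35.4 kcal/mol and the cyanomethyl member's at 36.5 kcal/mol in the gas phase: the 3-cyanophenyl member has the lower barrier, by 1.1 kcal/mol.

For the 3-cyanophenyl member the barrier in a conductor-like polarizable continuum model of acetonitrile is 35.3 kcal/mol, for the cyanomethyl member it is 36.4 kcal/mol; the gap is 1.1 kcal/mol, and the lower barrier is the 3-cyanophenyl member's.

The 3-cyanophenyl member's barrier moves by -0.1 kcal/mol from the gas phase to the conductor-like model of acetonitrile, the cyanomethyl member's by -0.1 kcal/mol: taken as the cyanomethyl member's barrier less the 3-cyanophenyl member's, the gap is +1.1 kcal/mol before the change and after, the same to the tenth.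

For the 177 pairs counted in this class, which 120 reactions make up, a single barrier moves by a median of 0.2 kcal/mol, the gap of a pair by a median of 0.2 kcal/mol, signs left aside; eight of ten gaps stay within 0.4 kcal/mol; of the 110 pairs whose gap is called in the gas phase, the order in the conductor-like model of acetonitrile is the same in 108, the reverse in none and too close to call in 2; this pair is one of those counted.

Where a further pair of the class comes in, the gap in the conductor-like model of acetonitrile is usually found within 0.4 kcal/mol of the gap in the gas phase; the barriers themselves move no further in this class: 0.2 kcal/mol in the median against 0.2 kcal/mol; what is counted is what the change of medium does to a pair's gap, not the error of the continuum model.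

Here the gap moves by 0.0 kcal/mol, which is within the allowance of 0.4 kcal/mol; the 3-cyanophenyl member has the lower barrier in the gas phase and in the conductor-like model of acetonitrile alike: the order holds.

How often such an estimate holds was counted on some computed cases of the class; for further cases it may hold less often.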